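The question is which bonds change in the step `[BH3-:4][NH3+:1].FC(F)(F)c1ccc(C[CH:5]=[O:8])cc1>>[BH2:4][NH2:1].FC(F)(F)c1ccc(C[CH2:5][OH:8])cc1` and how high its barrier is.

On the left, N1 carries three hydrogens, among them H1, and a formal positive charge. B4 also carries three hydrogens, among them H4, and a formal negative charge, and a single bond joins B4 to N1. The partner is an aldehyde: C5 bears one hydrogen, a double bond to O8 and a methylene group. That methylene group links C5 to a benzene ring, and the trifluoromethyl group stands at the ring position opposite the methylene group. Neither the ring nor the trifluoromethyl group carries a labelled atom.

Setting the two sides against each other gives the bookkeeping. H4 stands on B4 on the left and on C5 on the right, so B4-H4 breaks and H4-C5 forms. H1 stands on N1 on the left and on O8 on the right, so H1-N1 breaks and H1-O8 forms. Two bonds form and two break, and each of these four bonds is a bond to hydrogen. C5-O8 drops to a single bond, and the aldehyde has become the primary alcohol `[OH:8][CH2:5]Cc1ccc(C(F)(F)F)cc1`, in which C5 bears two hydrogens and O8 bears one. The other product is `[BH2:4][NH2:1]`, in which B4 and N1 each keep two hydrogens and the formal charges of the left side are gone. All these changes belong to one reaction step, so a single saddle point stands between the two sides, and its barrier is the quantity asked for.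

No structure was relaxed in a solvent: each number there rests on single points at the gas-phase geometries and is set against the gas phase; energies are electronic, at B3LYP-D3(BJ)/def2-SVP, the barrier counted from the complex of the two partners; 0.5 kcal/mol or less counts as about the same.

For this hydrogen transfer the calculation finds a barrier of 8.8 kcal/mol in the gas phase.

The conductor-like model raises the barrier by 4.5 kcal/mol in acetonitrile and raises it by 2.5 kcal/mol in toluene.

SMD raises the barrier by 6.2 kcal/mol in acetonitrile and raises it by 2.8 kcal/mol in toluene.

The two continuum models part most for acetonitrile: SMD gives a barrier 1.7 kcal/mol higher than the conductor-like model.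

By charge is meant the IAO charge.

The named atoms are N1 and B4 of the ammonia borane with H1 and H4, and C5 and O8 of the aldehyde group; at them H1-N1 and B4-H4 break, H1-O8 and H4-C5 form, and C5-O8 drops to a single bond.

At the transition state the named atoms bear 0.12 e less charge, signs aside, than at the reactant end of the path.

Of every 100 steps computed alike whose named atoms bear over 0.10 e less charge, signs aside, at the transition state, acetonitrile in the conductor-like model lowers the barrier in 31, leaves it about the same in 36 and raises it in 33: this step is one of the 33 with the higher barrier; in SMD acetonitrile raises this step's barrier.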